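Question: how high is the barrier for the ring closure `C/[CH:3]=[C:7](\N)[N:9]=[C:5]=[O:6]>>C[CH:3]1[O:6][C-:5]=[N+:9]=[C:7]1N`, and how does the number differ among the levels applied to it?

Answer. Start with the groups around the reacting atoms in `C/[CH:3]=[C:7](\N)[N:9]=[C:5]=[O:6]`. C3 is an alkene carbon that carries a methyl group and one hydrogen. Its double-bond partner C7 carries an amino group and the isocyanate nitrogen N9. From N9 the chain runs through C5 to the terminal oxygen O6. The atoms C3, C7, N9, C5 and O6 thus lie in one unbroken chain, and its two ends are C3 and O6. In the product `C[CH:3]1[O:6][C-:5]=[N+:9]=[C:7]1N` these ends are joined: C3-O6 forms, and no bond of the chain is broken. As drawn, C5-O6 drops to a single bond, C7-C3 drops to a single bond, and C7-N9 rises to a double bond. The product is drawn with a negative formal charge on C5 and a positive one on N9, while the reactant is drawn with no formal charges. At the saddle point the reacting atoms form a ring of five atoms.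

What does it cost to bring O6 round to C3, and what does the product with its separated charges cost against the open chain? An energy needs a convention, which is this: the level is B3LYP-D3(BJ)/def2-SVP in the gas phase and the energies are given in electronic energy, unless something else is named; a barrier is counted from the minimum at the reactant end of the path. For the closure the calculation gives a barrier of 59.9 kcal/mol in electronic energy above the minimum at the reactant end of the path at B3LYP-D3(BJ)/def2-SVP in the gas phase. Between the open chain and the cyclic product lies a 44.8 kcal/mol reaction energy in electronic energy between the minima at the two ends of the path at B3LYP-D3(BJ)/def2-SVP in the gas phase.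

Which part of that barrier belongs to the dispersion term? With the term left out, the single points yield a barrier of 61.0 kcal/mol in electronic energy above the minimum at the reactant end of the path at B3LYP/def2-SVP//B3LYP-D3(BJ)/def2-SVP in the gas phase, along with a 45.6 kcal/mol reaction energy in electronic energy between the minima at the two ends of the path at B3LYP/def2-SVP//B3LYP-D3(BJ)/def2-SVP in the gas phase. Put as a shift, at B3LYP-D3(BJ)/def2-SVP, in electronic energy, the D3(BJ) dispersion term lowers the barrier, counted from the minimum at the reactant end of the path, by 1.1 kcal/mol.

What does the remaining level say of this saddle point? Its single points come out as a barrier of 63.3 kcal/mol in electronic energy above the minimum at the reactant end of the path at ωB97M-V/def2-TZVP//B3LYP-D3(BJ)/def2-SVP in the gas phase, and with it a 36.7 kcal/mol reaction energy in electronic energy between the minima at the two ends of the path at ωB97M-V/def2-TZVP//B3LYP-D3(BJ)/def2-SVP in the gas phase. Against the geometry's own level, going from B3LYP-D3(BJ)/def2-SVP to ωB97M-V/def2-TZVP//B3LYP-D3(BJ)/def2-SVP, in electronic energy in the gas phase, raises the barrier, counted from the minimum at the reactant end of the path, by 3.4 kcal/mol.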